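`C[c:7]1[n:3][n:1][cH:8][n:10][n:2]1.CS(=O)(=O)/[CH:4]=[CH:9]/C`

Two bonds form: C7-C9 and C8-C4. No bond breaks outright. I write the step down so that I can read it: `C[c:7]1[n:3][n:1][cH:8][n:10][n:2]1.CS(=O)(=O)/[CH:4]=[CH:9]/C>>CS(=O)(=O)[C@H:4]1[C@H:8]2[N:1]=[N:3][C@:7](C)([N:2]=[N:10]2)[C@@H:9]1C`. As drawn, from left to right, this step is a Diels-Alder reaction of an azine with an alkene.

Now the left side. The first partner is a ring of six atoms, four of them nitrogen. C7 carries a methyl group. C8 carries a hydrogen. The second partner is an open chain. Its double bond is C9-C4. C4 carries the sulfonyl group. C9 carries a methyl group.

Now the right side. C7 and C8 are bridgeheads. Three bridges of two atoms each join them: N3-N1, N2-N10 and C9-C4. I commit to that reading and go through the remaining bonds one at a time. C9-C4 drops to a single bond. N2-N10 rises to a double bond. N3-N1 rises to a double bond. C7-N2, C7-N3, N10-C8 and N1-C8 drop to single bonds. That makes seven bonds that change order, beside the two new ones.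

The drawings stop there, and my questions start. How high is the climb from the complex? Where on the path does the transition state lie? Do the two new bonds change together or one after the other? How many stages does the path have? What is left once the top is passed?

I need my terms in place. Unless something else is named, an energy here is an electronic energy at B3LYP-D3(BJ)/def2-SVP in the gas phase, and a barrier is counted from the complex of the two partners. By bond order is meant the Wiberg bond order in the IAO basis.

I follow the two new bonds along the path, from the reactant end. I stop at a point on the climb and look at the gaps at C7-C9 and C8-C4. At 51% of the stretch of the path in which the bonds change the electronic energy at B3LYP-D3(BJ)/def2-SVP in the gas phase is 23.6 kcal/mol above the complex of the two partners, with C7-C9 at 2.27 Å (bond order 0.28), C8-C4 at 2.12 Å (0.36).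

Next I go to the top. The transition state lies at 55% of the stretch of the path in which the bonds change. Judged by how far the bond changes have come, the transition state is early. Its height is my next item. The calculation gives a barrier in electronic energy above the complex of the two partners at B3LYP-D3(BJ)/def2-SVP in the gas phase that comes to 23.8 kcal/mol. Beside it stands a barrier in electronic energy above the complex of the two partners at ωB97M-V/def2-TZVP//B3LYP-D3(BJ)/def2-SVP in the gas phase that comes to 25.4 kcal/mol.

Now the shape of the path. The path runs in one stage. I take the two new bonds next, each against the stretch in which the bonds change. C7-C9 reaches half of its change at 65% of the stretch of the path in which the bonds change, and C8-C4 reaches half of its change at 59% of that stretch.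

Past the top I stop once more and read the same two bonds. At 74% of the stretch of the path in which the bonds change the electronic energy at B3LYP-D3(BJ)/def2-SVP in the gas phase is 17.7 kcal/mol above the complex of the two partners, with C7-C9 at 2.04 Å (bond order 0.57), C8-C4 at 1.84 Å (0.71). At 74% of that stretch the path is not yet at its end: the energy there lies 26.5 kcal/mol above the minimum at the product end of the path. The step has a reaction energy in electronic energy between the minima at the two ends of the path at B3LYP-D3(BJ)/def2-SVP in the gas phase that comes to -8.8 kcal/mol. For steps of this kind the more reliable ωB97M-V/def2-TZVP puts the reaction energy about 6 kcal/mol lower than B3LYP-D3(BJ)/def2-SVP does, which would make it about -15 kcal/mol for this step.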